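`FC(F)[CH2:7][OH:3].C[CH:6]=[O:5]>>FC(F)[CH:7]=[O:3].C[CH2:6][OH:5]`

`Brc1ccc([CH2:7][OH:3])cc1.C[CH:6]=[O:5]>>Brc1ccc([CH:7]=[O:3])cc1.C[CH2:6][OH:5]`

The two reactions drawn here belong to one class: read from left to right, each is an uncatalysed transfer of two hydrogens from an alcohol to a carbonyl group.

One group is swapped and nothing else: C7 carries a difluoromethyl group in the difluoromethyl member and a 4-bromophenyl ring in the 4-bromophenyl member. That group is bonded straight to C7, an atom that gives up a bond in the reaction, and it stays on C7 throughout. The difluoromethyl group has its two fluorines on the carbon attached to C7; in the 4-bromophenyl ring, the bromine stands para to that attachment. Each alcohol is primary: C7 holds O3, H7 and one further hydrogen, and O3 holds H3. The partner is acetaldehyde in both, with a methyl group on C6 and a double bond C6-O5. Two bonds form, H7-C6 and H3-O5, and two break, H7-C7 and O3-H3. C7-O3 rises to a double bond and C6-O5 drops to a single bond. The products are ethanol, from acetaldehyde, and an aldehyde with C7 as its carbonyl carbon and the varied group still attached: difluoromethyl in one member, 4-bromophenyl in the other.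

One set of geometries, from B3LYP-D3(BJ)/def2-SVP, serves both levels; gaps of 1.0 kcal/mol or less are left uncalled; electronic energy and the gas phase apply to every barrier here; the zero of both barriers is the separated molecules.

The barriers at M06-2X/def2-TZVP are 31.5 kcal/mol for the difluoromethyl member and 25.2 kcal/mol for the 4-bromophenyl member; between the two lies a gap of 6.3 kcal/mol, the 4-bromophenyl member being the lower.

The difluoromethyl member's barrier stands at 32.9 kcal/mol and the 4-bromophenyl member's at 26.7 kcal/mol at ωB97M-V/def2-TZVP; the gap is 6.2 kcal/mol, and the lower barrier is the 4-bromophenyl member's.

The barriers move by +1.4 kcal/mol for the difluoromethyl member and by +1.5 kcal/mol for the 4-bromophenyl member between M06-2X/def2-TZVP and ωB97M-V/def2-TZVP; with its sign, as the 4-bromophenyl member's barrier less the difluoromethyl member's, the gap reads -6.3 kcal/mol and then -6.2 kcal/mol: a move of 0.1 kcal/mol.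

With 250 pairs of 226 reactions of this class counted, by size, the median move is 1.3 kcal/mol for a barrier and 0.2 kcal/mol for a gap, and eight gaps of ten move by 0.3 kcal/mol or less; of the 124 pairs whose gap is called at M06-2X/def2-TZVP, the order at ωB97M-V/def2-TZVP is the same in 112, the reverse in none and too close to call in 12; this pair is one of those counted.

With a further pair of the class in view, the gap at ωB97M-V/def2-TZVP is estimated as the gap at M06-2X/def2-TZVP, plus or minus 0.3 kcal/mol in eight cases of ten; a single barrier is another matter: its median move, 1.3 kcal/mol, is at least twice the gap's, 0.2 kcal/mol; what is counted is what the change of level does to a pair's gap, not the error of either level.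

For this pair the gap's move is 0.1 kcal/mol: within the 0.3 kcal/mol that covers eight cases of ten; and the order stands: the lower barrier is the 4-bromophenyl member's at M06-2X/def2-TZVP and at ωB97M-V/def2-TZVP.

How often such an estimate holds was counted on some computed cases of the class; for further cases it may hold less often.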